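A: The forecaster had the drawn reaction, `C1(CCCCC1)C/[CH:2]=[C:4](\C1=C(NC(N[C@H]1c1cc(Cl)c(O)cc1)=O)CC)[O:1][CH2:8][CH:3]=[CH2:5]>>c1c([C@H]2C([C:4]([C@H:2]([CH2:5][CH:3]=[CH2:8])CC3CCCCC3)=[O:1])=C(CC)NC(=O)N2)ccc(c1Cl)O`, along with the level, the medium and the bonds that change, and it had no number of the calculation.

B: What can be read off that drawing?

A: In the reactant O1 joins C4 to C8, C4 is double-bonded to C2, and C3 is double-bonded to C5. C4 carries a ring, and C2 carries a cyclohexylmethyl group.

B: And what changes in the product?

A: C5-C2 forms and C8-O1 breaks. O1-C4 becomes double and C4-C2 becomes a single bond. C3-C8 rises to a double bond and C5-C3 falls to a single bond. This is the Claisen rearrangement of an allyl enol ether.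

B: What did the forecaster make of the barrier?

A: The forecaster reasoned from the barrier of the unsubstituted parent system. It reasoned that the electron-rich ring on C4 should stabilise the developing carbonyl and lower that barrier. It judged that the cyclohexylmethyl group on C2 should cost little.

B: And the geometry of the transition state?

A: The forecaster expected bond breaking to outrun bond making. It reasoned that the ring on C4 should push the geometry towards dissociation and stretch C8-O1. It expected C5-C2 to remain long, lengthened slightly by the substitution at C2.

B: What stands behind the numbers?

A: The coordinates and energies are those of OrbMol v2 (a neural network potential). Values are gas-phase electronic energy, measured from the minimum at the start of the path, unless said otherwise. One initial conformer stands behind the barrier.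

B: What is the barrier?

A: The computation finds a 34.3 kcal/mol barrier. The blind guess of 26.0 kcal/mol for the barrier proved 8.3 kcal/mol too low.

B: And the energy of the whole step?

A: The step comes with a -14.4 kcal/mol reaction energy, between the path's two minima.

B: Which bonds come next?

A: Those around C4 and the allyl part. The bond orders are Wiberg's, by GFN2-xTB. Around C4 the calculation shows a C4-C2 bond order of 1.41 at the transition state and an O1-C4 bond order of 1.36. In the allyl part stand a C3-C8 bond order of 1.39 and a C5-C3 bond order of 1.52.

B: And the two bonds that form and break?

A: Those two show a C8-O1 bond order of 0.44 and a C5-C2 bond order of 0.36.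

B: What are the lengths for C8-O1?

A: The calculation puts C8-O1 at 1.43 Å at the reactant end and C8-O1 at 1.89 Å at the saddle point. The guess of 1.98 Å for C8-O1 ended up 0.09 Å too long.

B: And for C5-C2?

A: The optimised structures have a C5-C2 length of 1.54 Å at the product end and C5-C2 at 2.20 Å in the transition structure. The guess of 2.32 Å for C5-C2 lay 0.12 Å too long. The potential approximates ωB97M-V with def2-TZVPD. A shift fitted to DFT on similar steps lowered the energy of the saddle point by three tenths of a kcal/mol.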